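What can be read off the drawing before any energy is asked for? In the reactant `CC(=O)[C@@:8](C)([CH2:7][CH:1]=[CH2:3])[CH:6]=[CH2:2]`, C8 carries four carbon groups: a methyl group, an acetyl group, the vinyl arm that begins at C6, and the allyl arm that begins at C7. The two arms end in the methylene carbons C2 and C3. To reach `CC(=O)/[C:8](C)=[CH:6]\[CH2:2][CH2:3][CH:1]=[CH2:7]`, C3-C2 forms and C7-C8 breaks. C1-C7 rises to a double bond and C8-C6 rises to a double bond, while C3-C1 drops to a single bond and C6-C2 drops to a single bond. The reacting atoms form a ring of six atoms at the transition state, in the chair shape, with the acetyl carbonyl group s-cis to the developing C8-C6 double bond.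

What would one guess from that alone? The forecaster reasoned that the fully substituted C8 should have weakened bonds, so that the cleavage at C8 would be easier than in an unsubstituted diene. It reasoned that the acetyl group would spread out the radical or allylic character expected to build at C8, and that this should bring the barrier below that of a plain parent case. For the reaction energy, the forecaster argued that a product alkene with more substituents, conjugated with the ketone, should make the step clearly downhill.

Which convention applies has to be settled before a number means anything: what follows is electronic energy at ωB97M-V/def2-TZVP on geometries from B3LYP-D3(BJ)/def2-SVP in the gas phase wherever nothing else is named, with each barrier counted from the reactant at its lowest located minimum. For this saddle point the calculation finds a barrier of 35.8 kcal/mol in electronic energy above the reactant at its lowest located minimum at ωB97M-V/def2-TZVP//B3LYP-D3(BJ)/def2-SVP in the gas phase. On the height of the climb, the blind forecast of 30.0 kcal/mol for the barrier in electronic energy above the reactant at its lowest located minimum at ωB97M-V/def2-TZVP//B3LYP-D3(BJ)/def2-SVP in the gas phase lies 5.8 kcal/mol under the calculated value.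

From where else can the count start? Taking the other starting point leaves a barrier of 34.1 kcal/mol in electronic energy above the minimum at the reactant end of the path at ωB97M-V/def2-TZVP//B3LYP-D3(BJ)/def2-SVP in the gas phase.

What does the choice of level do on the same geometries? Side by side, with the saddle point and the minima on both sides kept as optimised at B3LYP-D3(BJ)/def2-SVP, the barrier in electronic energy above the reactant at its lowest located minimum in the gas phase comes to 27.4 kcal/mol at B3LYP-D3(BJ)/def2-SVP, 27.8 kcal/mol at B3LYP-D3(BJ)/def2-TZVP, 36.0 kcal/mol at ωB97X-D/6-311+G(d,p), 35.6 kcal/mol at ωB97X-D/def2-SVP and 35.8 kcal/mol at ωB97M-V/def2-TZVP. With the basis set changed, set against B3LYP-D3(BJ)/def2-SVP, B3LYP-D3(BJ)/def2-TZVP//B3LYP-D3(BJ)/def2-SVP moves the barrier, counted from the reactant at its lowest located minimum, by 0.4 kcal/mol, which counts as about the same, both in electronic energy in the gas phase. With the functional changed, set against B3LYP-D3(BJ)/def2-SVP, ωB97X-D/def2-SVP//B3LYP-D3(BJ)/def2-SVP raises the barrier, counted from the reactant at its lowest located minimum, by 8.2 kcal/mol, both in electronic energy in the gas phase. With both changed, set against B3LYP-D3(BJ)/def2-SVP, ωB97X-D/6-311+G(d,p)//B3LYP-D3(BJ)/def2-SVP raises the barrier, counted from the reactant at its lowest located minimum, by 8.7 kcal/mol, both in electronic energy in the gas phase.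

What remains is the balance between the two sides, computed as a -1.4 kcal/mol reaction energy in electronic energy between the separate, relaxed molecules of the two sides at ωB97M-V/def2-TZVP//B3LYP-D3(BJ)/def2-SVP in the gas phase. The blind forecast of -10.0 kcal/mol for the reaction energy in electronic energy between the separate, relaxed molecules of the two sides at ωB97M-V/def2-TZVP//B3LYP-D3(BJ)/def2-SVP in the gas phase lies 8.6 kcal/mol under the calculated value.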